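`COC(=O)[C:1]#[N+:5][N-:2]C.CC(C)[C:8]#[C:7]C`

Five atoms make up the ring in which the bonds change: C1, N5 and N2 from one molecule, C8 and C7 from the other. The reaction as drawn is `COC(=O)[C:1]#[N+:5][N-:2]C.CC(C)[C:8]#[C:7]C>>COC(=O)[c:1]1[n:5][n:2](C)[c:7](C)[c:8]1C(C)C`. The step drawn here, read from left to right, is a 1,3-dipolar cycloaddition of a nitrile imine to an alkyne.

On the left, C1 carries the ester group and a triple bond to N5. N5 carries the plus charge, and N2 carries the minus charge and a methyl group. In the alkyne, C8 holds the isopropyl group, C7 holds a methyl group, and a triple bond joins those two carbons. On the right, C1, N5, N2, C7 and C8 sit in one five-membered ring, with the ester group on C1, a methyl group on N2, a methyl group on C7 and the isopropyl group on C8. C1-C8 is a new bond and N2-C7 is a new bond, so two bonds form and the two molecules become one. N5 gains no new partner: it stays joined to C1 and N2 in the ring. The bonds C1-N5 and C8-C7, drawn triple on the left, both stand in that ring on the right.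

A chemist planning this step wants plain answers, and the path from the left side to the right side gives them in turn. What follows is electronic energy at B3LYP-D3(BJ)/def2-SVP in the gas phase wherever nothing else is named, with each barrier counted from the complex of the two partners. Also, the bond orders are of Wiberg's kind, in the IAO basis.

Where does the transition state lie? The transition state comes at 20% of the stretch of the path in which the bonds change. Look at the pairs C1 with C8 and N2 with C7: at 20% of the stretch of the path in which the bonds change the electronic energy at B3LYP-D3(BJ)/def2-SVP in the gas phase is 11.6 kcal/mol above the complex of the two partners, with C1-C8 at 2.33 Å (bond order 0.22), N2-C7 at 2.49 Å (0.16).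

How far have the bond changes come at the transition state? Judged by how far the bond changes have come at the transition state, 15% on average (under 40% early, over 60% late), the transition state is early; the per cent of the stretch says where it lies on the way, which is another measure.

How high is the climb? The calculation gives a barrier in electronic energy above the complex of the two partners at B3LYP-D3(BJ)/def2-SVP in the gas phase that comes to 11.6 kcal/mol. Beside it stands a barrier in electronic energy above the complex of the two partners at ωB97M-V/def2-TZVP//B3LYP-D3(BJ)/def2-SVP in the gas phase that comes to 13.4 kcal/mol. Along the path the bonds change in one stage.

Now look at the same pairs again, C1 with C8 and N2 with C7: at 98% of the stretch of the path in which the bonds change the electronic energy at B3LYP-D3(BJ)/def2-SVP in the gas phase is 77.2 kcal/mol below the complex of the two partners, with C1-C8 at 1.48 Å (bond order 1.21), N2-C7 at 1.47 Å (1.14). The path goes on beyond the point at 98% of that stretch: the energy there is still 27.0 kcal/mol above the minimum at the product end of the path. The energy balance of the step comes out as a -104.2 kcal/mol reaction energy in electronic energy between the minima at the two ends of the path at B3LYP-D3(BJ)/def2-SVP in the gas phase.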